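Look at the groups in `C/[N+:4]([O-:1])=[CH:2]/C1CC1.N#CC[N:6]=[CH2:5]>>C[N:4]1[O:1][CH2:5][N:6](CC#N)[C@@H:2]1C1CC1`. On the left, N4 carries a methyl group and a formal positive charge, O1 carries the formal negative charge, and C2 carries one hydrogen and a cyclopropyl group. In the partner, N6 carries a cyanomethyl group, and C5 is a methylene end. Two bonds form, C2-N6 and O1-C5. C2-N4 drops to a single bond, and N6-C5 drops to a single bond. The product holds a five-membered ring of N4, O1, C5, N6 and C2.

The step drawn here, read from left to right, is a 1,3-dipolar cycloaddition of a nitrone to an imine.

A sceptic has two things to ask about this step. How high is its barrier? And when somebody quotes that barrier, what kind of energy stands behind the figure? The convention has to be fixed before any figure means anything: energies are given in electronic energy at ωB97M-V/def2-TZVP//B3LYP-D3(BJ)/def2-SVP in the gas phase and a barrier is counted from the separated molecules, unless something else is named.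

The endo transition state has a barrier of 6.4 kcal/mol at ωB97M-V/def2-TZVP//B3LYP-D3(BJ)/def2-SVP in the gas phase, in electronic energy, above the separated molecules. Is that the figure to quote, or does it move with each term that enters? Zero-point energy is the term to check next. With it, the calculation arrives at a barrier of 8.3 kcal/mol at ωB97M-V/def2-TZVP//B3LYP-D3(BJ)/def2-SVP in the gas phase, in electronic energy with zero-point energy, above the separated molecules. At B3LYP-D3(BJ)/def2-SVP in the gas phase, electronic energy with zero-point energy in place of electronic energy raises the barrier, counted from the separated molecules, by 1.9 kcal/mol.

What about enthalpy? The climb comes out as a barrier of 7.4 kcal/mol at ωB97M-V/def2-TZVP//B3LYP-D3(BJ)/def2-SVP in the gas phase, in enthalpy, above the separated molecules. At B3LYP-D3(BJ)/def2-SVP in the gas phase, enthalpy in place of electronic energy moves the barrier, counted from the separated molecules, by 1.0 kcal/mol: the two values count as about the same.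

What happens once the conditions behind a figure are stated? The harmonic treatment yields a barrier of 22.0 kcal/mol at ωB97M-V/def2-TZVP//B3LYP-D3(BJ)/def2-SVP in the gas phase, in free energy (harmonic, 1 atm), above the separated molecules. At B3LYP-D3(BJ)/def2-SVP in the gas phase, free energy (harmonic, 1 atm) in place of electronic energy raises the barrier, counted from the separated molecules, by 15.6 kcal/mol.

Does the treatment of low modes matter? Taken after Grimme, they give a barrier of 22.3 kcal/mol at ωB97M-V/def2-TZVP//B3LYP-D3(BJ)/def2-SVP in the gas phase, in free energy (low modes after Grimme, 1 atm), above the separated molecules.

One condition remains to be asked about. The standard state of a free energy for dissolved species is the fixed concentration at which each species is counted. Referred to that state, the harmonic treatment has a barrier of 20.1 kcal/mol at ωB97M-V/def2-TZVP//B3LYP-D3(BJ)/def2-SVP in the gas phase, in free energy (harmonic, 1 M), above the separated molecules. The Grimme treatment of low modes has a barrier of 20.4 kcal/mol at ωB97M-V/def2-TZVP//B3LYP-D3(BJ)/def2-SVP in the gas phase, in free energy (low modes after Grimme, 1 M), above the separated molecules.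

Where does the step lead? The calculation has a reaction energy of -9.6 kcal/mol at B3LYP-D3(BJ)/def2-SVP in the gas phase, in electronic energy, between the minima at the two ends of the path. The step has a reaction energy of -14.9 kcal/mol at ωB97M-V/def2-TZVP//B3LYP-D3(BJ)/def2-SVP in the gas phase, in electronic energy, between the minima at the two ends of the path.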